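Which bonds have to be made and broken, by their atom labels, in `CC(=O)N(C)[CH2:4][CH2:9][N+:1](C)(C)[O-:3]>>CC(=O)N(C)[CH:4]=[CH2:9].C[N:1](C)[OH:3]`?

The step drawn here, read from left to right, is a Cope elimination.

H4-O3 forms, H4-C4 breaks and C9-N1 breaks.

What does the reactant carry at these atoms? In `CC(=O)N(C)[CH2:4][CH2:9][N+:1](C)(C)[O-:3]`, N1 bears a positive formal charge and O3, bonded to it, a negative one. Beyond O3 and C9, N1 holds two methyl groups. C9 is a methylene carbon bonded to C4, and C4 is a second methylene carbon, bonded to the amide nitrogen. That nitrogen bears a methyl group and an acetyl group.

What do the two products look like? `[CH2:9]=[CH:4]N(C)C(C)=O` is an enamide in which C4-C9 rises to a double bond, with C9 as the terminal methylene end and C4 bonded to the amide nitrogen. `C[N:1](C)[OH:3]` is a neutral hydroxylamine with the former H4 on O3 and a single bond from O3 to N1.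

One level serves throughout, B3LYP-D3(BJ)/def2-SVP, and the energies are electronic; the zero of every barrier is the reactant at its lowest located minimum; every structure stays as optimised in the gas phase; a solvent model changes the energy alone. This step's barrier is 22.4 kcal/mol in the gas phase and 25.3 kcal/mol in a conductor-like polarizable continuum model of acetonitrile, and the shift is +2.9 kcal/mol. Among the steps counted for the class, 73 in all, the shifts centre on a median of +4.5 kcal/mol, with eight of ten inside +2.5 kcal/mol to +5.5 kcal/mol; this step, itself counted, lies within that span. For a further step that belongs to this class, the class's rule gives that step's barrier in the conductor-like model of acetonitrile as the one in the gas phase plus 4.5 kcal/mol; the margin that goes with the estimate is 2.0 kcal/mol (so far does the span reach from its median); that margin is on the change of medium alone. With this step's own numbers the rule reads 22.4 kcal/mol plus 4.5 kcal/mol, or 26.9 kcal/mol, while the conductor-like model of acetonitrile gives 25.3 kcal/mol; the two lie 1.6 kcal/mol apart, inside the margin; without the 4.5 kcal/mol of the rule the gap is 2.9 kcal/mol. This step's gas-phase barrier is better taken from ωB97M-V/def2-TZVP, which on the same geometries gives 30.0 kcal/mol.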